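In `COC(=O)[C:3]1=[CH:6]C[CH:4]=[CH:7]1` the ester group sits on C3, directly beside the diene end C6, while a methylene links C6 to the other diene end, C4. In `FC[CH:2]=[O:1]` the carbonyl carbon C2 carries the fluoromethyl group and is double-bonded to O1. The step as drawn is `COC(=O)[C:3]1=[CH:6]C[CH:4]=[CH:7]1.FC[CH:2]=[O:1]>>COC(=O)[C:3]1=[CH:7][C@@H:4]2C[C@H:6]1[C@@H:2](CF)[O:1]2`. The step drawn here, read from left to right, is a hetero-Diels-Alder reaction of a diene with a heterodienophile. Two bonds form, C6-C2 and C4-O1. C2-O1, C6-C3 and C7-C4 each drop to a single bond, and C3-C7 rises to a double bond. The reacting atoms make up a ring of six atoms at the transition state, and the path is the exo one.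

From the structures the forecaster reasoned that the carbonyl would be a poor partner, with a strong and polarized pi bond. The ester group on C3 should weaken the orbital match with the aldehyde, and the fluoromethyl group should make C2 more electrophilic. The forecaster judged the cost of reaching the reactive geometry small for a ring held cisoid. For the energy of reaction, the forecaster reasoned that two new sigma bonds would replace one carbon-carbon and one carbon-oxygen pi bond. It thought the strong carbonyl pi bond and the bridged ring would leave the reaction less exothermic than an all-carbon analogue, and it expected the ester group to lose some conjugation.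

Now to the saddle point itself. Unless something else is named, barriers are counted from the separated molecules and given in electronic energy, in the gas phase, at ωB97M-V/def2-TZVP//B3LYP-D3(BJ)/def2-SVP. The calculation gives a 19.4 kcal/mol barrier at ωB97M-V/def2-TZVP//B3LYP-D3(BJ)/def2-SVP in the gas phase, in electronic energy, above the separated molecules. The blind forecast of 19.0 kcal/mol for the barrier in electronic energy above the separated molecules at ωB97M-V/def2-TZVP//B3LYP-D3(BJ)/def2-SVP in the gas phase proved 0.4 kcal/mol too low, which counts as a hit.

That figure is one of several for the same saddle point. Zero-point energy brings a 22.1 kcal/mol barrier at ωB97M-V/def2-TZVP//B3LYP-D3(BJ)/def2-SVP in the gas phase, in electronic energy with zero-point energy, above the separated molecules. Enthalpy comes next, with a 21.1 kcal/mol barrier at ωB97M-V/def2-TZVP//B3LYP-D3(BJ)/def2-SVP in the gas phase, in enthalpy, above the separated molecules. The free energy of activation is the difference in Gibbs free energy between the saddle point and the starting state, the quantity that enters a rate constant. Here the harmonic treatment yields a 35.5 kcal/mol barrier at ωB97M-V/def2-TZVP//B3LYP-D3(BJ)/def2-SVP in the gas phase, in free energy (harmonic, 1 atm), above the separated molecules. Treating the low modes after Grimme yields a 35.9 kcal/mol barrier at ωB97M-V/def2-TZVP//B3LYP-D3(BJ)/def2-SVP in the gas phase, in free energy (low modes after Grimme, 1 atm), above the separated molecules. A change of standard state then gives a 33.6 kcal/mol barrier at ωB97M-V/def2-TZVP//B3LYP-D3(BJ)/def2-SVP in the gas phase, in free energy (harmonic, 1 M), above the separated molecules for the harmonic treatment. The Grimme treatment at that standard state stands at a 34.0 kcal/mol barrier at ωB97M-V/def2-TZVP//B3LYP-D3(BJ)/def2-SVP in the gas phase, in free energy (low modes after Grimme, 1 M), above the separated molecules.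

The count can also begin at the complex that the two partners form. From that zero the computed path shows a 25.8 kcal/mol barrier at ωB97M-V/def2-TZVP//B3LYP-D3(BJ)/def2-SVP in the gas phase, in electronic energy, above the complex of the two partners. In free energy the same zero gives a 29.0 kcal/mol barrier at ωB97M-V/def2-TZVP//B3LYP-D3(BJ)/def2-SVP in the gas phase, in free energy (low modes after Grimme, 1 M), above the complex of the two partners.

Last comes where the step leads. The path has a reaction energy of -8.0 kcal/mol at ωB97M-V/def2-TZVP//B3LYP-D3(BJ)/def2-SVP in the gas phase, in electronic energy, between the minima at the two ends of the path. The same minima show a reaction energy of -3.4 kcal/mol at B3LYP-D3(BJ)/def2-SVP in the gas phase, in electronic energy, between the minima at the two ends of the path. The two sides have a reaction energy of -14.8 kcal/mol at ωB97M-V/def2-TZVP//B3LYP-D3(BJ)/def2-SVP in the gas phase, in electronic energy, between the separate, relaxed molecules of the two sides. The blind forecast of -11.0 kcal/mol for the reaction energy in electronic energy between the separate, relaxed molecules of the two sides at ωB97M-V/def2-TZVP//B3LYP-D3(BJ)/def2-SVP in the gas phase proved 3.8 kcal/mol too high.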